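A formyl group that hops to the neighbouring atom: that is what the forecaster thought on seeing the two structures. I start there too, with the drawings and nothing else.

The reactant is `Cc1c(O)[o+][c-:7][n:2]1[CH:5]=O`. I read it atom by atom. A five-membered ring. One ring oxygen drawn with a positive charge. Next to it C7, drawn with a negative charge and carrying no substituent. Next to C7 comes N2, and N2 carries the formyl carbon C5. On the other side of the ring sit a methyl group and a hydroxyl group. The product is `Cc1c(O)o[c:7]([CH:5]=O)[n:2]1`. Same ring, same methyl, same hydroxyl. The formal charges are gone. The formyl carbon now hangs on C7, and N2 is a bare ring nitrogen.

What has to happen, then? C7-C5 forms. C5-N2 breaks. C7 and N2 are bonded neighbours in the ring, so C5 only has to slide from one to the other. At the saddle point the reacting atoms C5, N2 and C7 make a ring of three atoms.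

Now the forecast, made from the drawings only. The forecaster pictured the lone pair on C7 reaching for the carbonyl carbon C5 while the link to nitrogen loosened. It reasoned that the carbonyl oxygen could take up electron density during the transit, which should keep the formyl carbon a willing migrant. The forecaster thought that a trigonal acyl carbon should move more readily than an alkyl carbon would. It reasoned that the geometric demand should be small, since the two termini are already neighbours. The hydroxyl group was expected to help a little by making C7 more nucleophilic. From all this the forecaster concluded that the climb should be moderate. The forecaster also argued that losing the charge separation should release a lot of energy. From that release it inferred that the transition state would be early, with the bond to nitrogen expected to be only moderately stretched and the new carbon-carbon contact expected to be still long.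

That is the expectation. I move to the calculation, and I take geometry first.

Where does the old bond start? The optimised reactant has C5-N2 at 1.41 Å at the reactant end of the path. How long is it at the top of the path? The saddle point shows C5-N2 at 1.65 Å at the transition state. On that distance, the forecast of 1.72 Å for C5-N2 was 0.07 Å too long, which counts as a hit.

Next the new bond. The same structure has C7-C5 at 1.80 Å. The forecast of 1.90 Å for C7-C5 was 0.10 Å too long, which counts as a hit. For reference, the finished bond is C7-C5 at 1.46 Å at the product end of the path.

Is this a true saddle point for the shift? The vibrational analysis yields a single imaginary frequency of 383i cm-1. I accept it and go on.

Lengths tell me where the atoms are. I also want to know how much bonding is there. One convention before that: the charges are IAO charges and the bond orders are of Wiberg's kind, in the IAO basis, at B3LYP-D3(BJ)/def2-SVP. With it, the saddle point carries C7-C5 with a bond order of 0.52 at the transition state and C5-N2 with a bond order of 0.60. Counted as progress, C7-C5 stands at 47% of its change in bond order, and C5-N2 stands at 43% of its change in bond order. Averaged, the two forming and breaking bonds have made 45% of their change in bond order on average. As for the location of the saddle point along the path, the blind forecast that the transition state would be early does not hold: the transition state is central.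

How do the two changes relate along the whole path? Along the path C7-C5 and C5-N2 change together, and along the path the bonds change in one stage.

I look at the charges as well, each atom against itself. C7 goes from C7 with a charge of -0.05 e at the reactant end of the path to C7 with a charge of 0.05 e at the transition state. N2 goes from N2 with a charge of -0.10 e at the reactant end of the path to N2 with a charge of -0.19 e at the transition state.

Only the energies are left. The convention comes once: energies are given in electronic energy at ωB97M-V/def2-TZVP//B3LYP-D3(BJ)/def2-SVP in the gas phase, unless something else is named, and a barrier is counted from the minimum at the reactant end of the path. From end to end, the calculation finds a reaction energy in electronic energy between the minima at the two ends of the path at ωB97M-V/def2-TZVP//B3LYP-D3(BJ)/def2-SVP in the gas phase that comes to -25.1 kcal/mol. Then the height of the climb. The shift has to pass a 32.3 kcal/mol barrier in electronic energy above the minimum at the reactant end of the path at ωB97M-V/def2-TZVP//B3LYP-D3(BJ)/def2-SVP in the gas phase. Set against this number, the blind forecast of 17.0 kcal/mol for the barrier in electronic energy above the minimum at the reactant end of the path at ωB97M-V/def2-TZVP//B3LYP-D3(BJ)/def2-SVP in the gas phase was 15.3 kcal/mol too low.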